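The bonds to be made and broken are those of `[H]/[N:5]=[C:7](/C(=C)C)[CH2:8][CH2:9][NH2:6]>>C=C(C)[C:7]([NH2:5])=[CH2:8].[NH:6]=[CH2:9]`. A hydrogen-nitrogen bond forms, a carbon-carbon bond breaks, a hydrogen-nitrogen bond breaks, a carbon-carbon single bond becomes a double bond, a carbon-nitrogen single bond becomes a double bond and a carbon-nitrogen double bond becomes a single bond: this pattern the step shares with the other members of its class, steps that start from one molecule, all from a public data set, all recomputed alike. Membership goes by the changing bonds and by which of them share an atom, not by what else the molecule bears; the largest member has 10 non-hydrogen atoms.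

N5-H6 is the one new sigma bond, while N6-H6 and C8-C9 are the two that break. The reactant is a single open chain. At one end, the primary amine nitrogen N6 carries H6 and a second hydrogen and stands on the methylene carbon C9. C9 is joined to the methylene carbon C8, and C8 is joined to C7. C7 is an imine carbon: it has a double bond to N5 and bears an isopropenyl group, whose carbon carries a methyl group and a methylene end. N5 carries one hydrogen. H6 passes from N6 to N5, and C8-C9 breaks, which leaves two molecules. C9-N6 rises to a double bond, C8-C7 rises to a double bond, and C7-N5 drops to a single bond. At the saddle point, H6, N5, C7, C8, C9 and N6 form a ring of six atoms. The new diene `C=C(C)[C:7](=[CH2:8])[NH2:5]` has an amino group on C7, with two hydrogens on N5, and C8 is now a methylene end. The new methanimine `[CH2:9]=[NH:6]` has one hydrogen on N6.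

Geometries from B3LYP-D3(BJ)/def2-SVP; on them electronic energies in the gas phase, barriers from the minimum at the reactant end of the path. This step's barrier reads 47.7 kcal/mol at M06-2X/def2-TZVP and 49.6 kcal/mol at ωB97M-V/def2-TZVP, a move by +1.9 kcal/mol. Over 46 steps of the class, computed alike, that change has a median of +1.7 kcal/mol; its middle eight tenths run from +1.1 kcal/mol to +2.3 kcal/mol: this step lies inside that span. For a next step computed alike expect the barrier at ωB97M-V/def2-TZVP within 0.6 kcal/mol of its barrier at M06-2X/def2-TZVP plus the class's median: it held in eight of ten or more of these steps. Two distances for this step: 1.9 kcal/mol between its barriers at M06-2X/def2-TZVP and at ωB97M-V/def2-TZVP as they stand, 0.2 kcal/mol once the median is added (49.4 kcal/mol): the latter is within the allowance. The 46 steps counted include this step.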